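A: The forecaster looked at `FC(F)(c1cc(C(F)(F)F)cc(NC(Nc2[c:3](cccn2)[O-:8])=O)c1)F.[CH3:4][Br:9]>>[c:3]1(cccnc1NC(Nc1cc(cc(C(F)(F)F)c1)C(F)(F)F)=O)[O:8][CH3:4].[Br-:9]` and reasoned that O8 would attack C4 from the back while bromide left, all in one displacement.

B: What kind of step is that, as drawn?

A: The change drawn is an SN2 attack on an alkyl halide by an aryloxide.

B: So how reactive should the oxygen be?

A: The forecaster judged O8 to be a weak oxide and much less reactive than a simple alkoxide. It reasoned that the charge would spread into the pyridine ring, with the ring nitrogen and the urea substituent drawing density away. It thought the two trifluoromethyl groups on the distant aryl ring would help disperse that charge as well.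

B: Anything close to O8 itself?

A: The neighbouring urea hydrogen was thought to engage O8, and that contact should have to loosen as O8 commits its lone pair to C4.

B: And the two partners, how were they pictured?

A: The forecaster expected them to be fairly well bound to each other, and it argued that this binding would add to the barrier.

B: What should pull the other way?

A: Bromide should be a good leaving group, and the methyl carbon should be open to attack. The forecaster concluded that the barrier would exceed an alkoxide's, while both features would hold it in check.

B: And the lengths at the saddle point?

A: Bromide should be a much weaker base than this oxide, so the step should release energy. The forecaster reasoned that the transition state would be roughly central, leaning slightly early in bond making. C4-Br9 should be stretched, and O8-C4 should stay long compared with its final length.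

B: What does the calculation bring?

A: The source of both energies and geometries is a neural network potential, OrbMol v2. For all that comes next, the zero is the complex of the two partners, with gas-phase electronic energy, if nothing else is said.

B: How high is the barrier?

A: The calculation arrives at a barrier that comes to 13.9 kcal/mol. The blind forecast of 18.0 kcal/mol for the barrier ended up 4.1 kcal/mol too high. The barrier comes from one initial conformer.

B: What does the geometry of the reacting centre look like?

A: The computed structure has an angle O8-C4-Br9 of 178° at the saddle.

B: And the bonding there?

A: GFN2-xTB gave both the charges and the Wiberg bond orders. The bonds carry a bond order of 0.34 for O8-C4 at the saddle and a bond order of 0.57 for C4-Br9, alongside a bond order of 1.28 for C3-O8.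

B: Where does the charge go?

A: The substrate has given up charge at the saddle point, and the bromomethane has taken up charge at the saddle point.

B: Now the forming bond.

A: The optimised structures give O8-C4 at 1.43 Å at the path's product end, against O8-C4 measuring 2.00 Å in the transition structure. The forecast of 2.00 Å for O8-C4 was right to the printed digit.

B: And the bond to bromine?

A: Here the calculation returns a C4-Br9 separation of 1.96 Å at the reactant end, beside C4-Br9 of length 2.37 Å at the transition state. The forecast of 2.32 Å for C4-Br9 lay 0.05 Å too short. The potential stands in for ωB97M-V/def2-TZVPD.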